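Every bond stays in place on both sides of the step, and the start and the end are drawn alike. Read the drawings before you look for any number. Take `C[CH:8]([CH3:5])[n:12]1[cH:6]n[cH:1][c:11]1-[c:10]1[c:2]([O:4]Cc2ccccc2)ccc[cH:9]1`, which is molecule A, with C11-C10 as its moving bond. Then take `CC(C)(C)n1n[c:14]([CH3:17])[c:15](-[c:19]2[cH:18]c(Cl)cc[c:21]2[O:20]c2cc(F)c(S(=O)(=O)Nc3nncs3)cc2Cl)[cH:22]1`, which is molecule B, with C15-C19 as its moving bond. The step, each time, is the passage of two linked aromatic rings through one plane. Both bonds join a five-membered ring holding two nitrogens to a benzene ring, and each benzene ring carries an ether oxygen on a carbon beside the axis. OrbMol v2 (a neural network potential) gave energies and coordinates. Now look at what differs at the moving part. C11 has N12 beside it, whereas C15 has C14 and C22, both carbons. In molecule A a carbon separates the two ring nitrogens, while in molecule B the two ring nitrogens are bonded to each other, and the one carrying a tertiary butyl group sits past C22, away from the axis. Keep your eye on the atoms beside each axis, for those are the atoms that pass one another on the way over.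

Follow molecule A through its step. What surrounds its axis? Around C11-C10 of molecule A, C2 bears an ether oxygen, C9 bears a hydrogen, N12 bears a branched alkyl carbon and C1 bears a hydrogen. At the top of the barrier N12 of molecule A faces C9 and C1 faces C2. The twist about C11-C10 of molecule A is about 60° in the starting form, 0° at the top of the barrier and about 65° in the final form. The dihedral angle N12-C11-C10-C2 of molecule A is -179° at the top of the barrier. Which atoms meet on each edge? On the edge where N12 of molecule A faces C9, the closest contact at the top of the barrier is H8···H9 at 1.77 Å, and where C1 of molecule A passes C2, the nearest approach is H1···O4 at 2.13 Å. The angle C1-C11-C10 of molecule A reads 129° at the top of the barrier, against 130° in the starting form and 132° in the final form. What does the side group on N12 do? A turn about C8-N12 of molecule A comes with the motion, and the torsion angle C5-C8-N12-C6 of molecule A is 101° at the top of the barrier. The measure is gas-phase electronic energy, from the starting minimum. The energy profile begins with a climb of 8.8 kcal/mol to the saddle point for molecule A. A single starting conformer stands behind each barrier. Where does the step end? The step of molecule A ends 1.8 kcal/mol above its start, which leaves 7.0 kcal/mol for the reverse step of molecule A. The potential imitates ωB97M-V/def2-TZVPD.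

Now turn to molecule B and walk the same path. Which groups stand beside this axis? Around C15-C19 of molecule B, C21 bears an ether oxygen, C18 bears a hydrogen, C14 bears a methyl group and C22 bears a hydrogen. In the flat form of molecule B C14 lines up with C18, and C22 with C21. The twist of one ring against the other of molecule B moves from about 35° through 1° at the top of the barrier to about 35°. At the top of the barrier the dihedral angle C14-C15-C19-C21 of molecule B comes to -178°. And the contacts on its two edges? Where C14 of molecule B passes C18, H17···H18 closes to 2.13 Å at the top of the barrier, and at the top of the barrier, where C22 of molecule B meets C21, H22···O20 is down to 2.22 Å. The angle C22-C15-C19 of molecule B is 128° at all three points. C15-C19 of molecule B stays at 1.47 Å throughout. The energies of this step start from a climb of 1.6 kcal/mol to the saddle point for molecule B. The end of molecule B lies at 0.1 kcal/mol against the start, which counts as level. A single transition state was located for each molecule, and others may exist. Now set the two climbs beside each other. Molecule B passes over a barrier 7.2 kcal/mol lower than that of molecule A. Look once again at the drawings: molecule A has a benzyl group on its ether oxygen, while molecule B has a chlorine on its benzene ring and a second, substituted benzene ring on its ether oxygen. These molecules differ in more than the groups next to the axis.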